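`C[C:7](C)=[S+:8][O-:6].FC(F)(F)[C:5]#[C:9]C(F)(F)F`

Which atoms make up the ring in which the bonds change? At the transition state the reacting atoms form a ring of five: C7, S8 and O6 from one partner, C5 and C9 from the other. The reaction as drawn is `C[C:7](C)=[S+:8][O-:6].FC(F)(F)[C:5]#[C:9]C(F)(F)F>>C[C:7]1(C)[S:8][O:6][C:9](C(F)(F)F)=[C:5]1C(F)(F)F`.

What does each partner bring to that ring? The sulfur partner brings a chain of three atoms. C7 carries two methyl groups and a double bond to S8, and S8 carries O6. As drawn, S8 bears a formal positive charge and O6 a formal negative charge. The ends of this chain are C7 and O6, with S8 in the middle. The other partner brings two atoms, C5 and C9, joined by a triple bond. Each of these carbons carries one trifluoromethyl group, so swapping C5 and C9 gives the same molecule.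

Which bonds must form? The two ends of the chain meet the two ends of the triple bond. C7-C5 forms and O6-C9 forms in the same step, and these are the two new bonds. With the partner as drawn, it makes no difference which end of the triple bond meets C7.

What becomes of the bonds already there? C7-S8 drops to a single bond. C5-C9 drops to a double bond, and this bond remains in the ring. S8-O6 is drawn as a single bond on both sides. The formal charges on S8 and O6 are gone from the product as drawn.

What does the product look like? It is a neutral five-membered ring, read around as C7, S8, O6, C9, C5 and back to C7. C7 has four single bonds: to its two methyl groups, to S8 and to C5. S8 has two single bonds, to C7 and O6. C9 and C5 each keep their trifluoromethyl group.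

How high is the barrier through this saddle point? No structure was relaxed in a solvent: each number there rests on single points at the gas-phase geometries and is set against the gas phase; energies are electronic, at B3LYP-D3(BJ)/def2-SVP, the barrier counted from the complex of the two partners; 0.5 kcal/mol or less counts as about the same. For the passage from the two partners to this ring, the calculation finds a barrier of 14.9 kcal/mol in the gas phase. Acetonitrile raises the barrier by 0.2 kcal/mol in the conductor-like model and lowers it by 0.2 kcal/mol in SMD: both count as about the same as in the gas phase. Toluene raises the barrier by 0.1 kcal/mol in the conductor-like model and leaves it unchanged to the tenth of a kcal/mol in SMD: both count as about the same as in the gas phase. Between the two solvents in the conductor-like model the barrier differs by 0.1 kcal/mol, which counts as about the same.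

By charge is meant the IAO charge. The labelled atoms are, as drawn, C7, S8 and O6 of the chain and C5 and C9 of the triple bond, and at them C7-C5 and O6-C9 form, C7-S8 drops to a single bond and C5-C9 drops to a double bond. At the transition state the labelled atoms bear 0.29 e less charge, signs aside, than at the reactant end of the path. Of every 100 steps computed alike whose labelled atoms bear over 0.10 e less charge, signs aside, at the transition state, acetonitrile in the conductor-like model lowers the barrier in 31, leaves it about the same in 37 and raises it in 32: this step is one of the 37 with about the same barrier; in SMD acetonitrile leaves this step's barrier about the same.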